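`N#CC[N:7]=[C:1]=[N:10]CC#N.C[C:5](=[O:3])[OH:9]`

Notes to self: N7-H9, C1-O3 and O9-H9 are the bonds to track on this one, and the drawing says which are made and which broken. As drawn: `N#CC[N:7]=[C:1]=[N:10]CC#N.C[C:5](=[O:3])[OH:9]>>C[C:5]([O:3]/[C:1]([NH:7]CC#N)=[N:10]\CC#N)=[O:9]`. As drawn, from left to right, this step is an addition of a carboxylic acid to a carbodiimide over a ring of six, giving the O-acylisourea.

Left side, two molecules. `N#CC[N:7]=[C:1]=[N:10]CC#N` is the carbodiimide, with C1 as its central carbon and N7 and N10 as its nitrogens. It is symmetric as drawn: N7 and N10 each bear a cyanomethyl group, and the labels alone tell them apart. `C[C:5](=[O:3])[OH:9]` is acetic acid: C5 is the carboxyl carbon and bears a methyl group, O3 is the carbonyl oxygen, and O9 is the hydroxyl oxygen, holding H9.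

Right side, one molecule: `C[C:5](=[O:9])[O:3]/[C:1](=[N:10]\CC#N)[NH:7]CC#N`, the O-acylisourea. Two bonds are new there. C1-O3 forms, joining the acid's carbonyl oxygen to the central carbon of the carbodiimide, and N7-H9 forms, placing the acid's hydrogen on one of the two nitrogens. One bond is gone: O9-H9 breaks. N7-C1 drops to a single bond. On the acid's side, O3-C5 drops to a single bond and C5-O9 rises to a double bond: the carbonyl oxygen of the product is O9, and O3 links C5 to C1. The two nitrogens now differ as drawn, with the former H9 on N7 and none on N10.

Throughout this class two molecules become one; geometries, harmonic frequencies and energies are all computed at B3LYP-D3(BJ)/def2-SVP in the gas phase; both reaction energies are differences between the separate, relaxed molecules of the two sides, product side less reactant side. The electronic reaction energy of this step, -26.4 kcal/mol, becomes -23.4 kcal/mol with zero-point energy: the correction amounts to +3.0 kcal/mol. Zero-point energy is what vibrations hold even at absolute zero; two molecules end as one, so free motion has turned into further vibrations, and the product side holds more zero-point energy. Whatever the class, over 22,029 computed steps in which two molecules become one, the largest with 28 non-hydrogen atoms, around a median of +4.5 kcal/mol, four in five of the corrections lie from +3.4 kcal/mol to +5.6 kcal/mol; so a step of no known class is estimated by its electronic reaction energy plus 4.5 kcal/mol, with 1.1 kcal/mol as the margin. That count is mostly of cycloadditions, though, and a whole class of any kind can lie outside its margin. In this class by itself 49 steps are counted: a median correction of +2.6 kcal/mol, with four in five from +2.4 kcal/mol to +2.9 kcal/mol; the step told here stands over that range. On a further step of the class the estimate of the reaction energy with zero-point energy is its electronic reaction energy plus 2.6 kcal/mol, give or take 0.3 kcal/mol (how far that range reaches from its median); the two margins come from how far the corrections scatter; the error of the level itself is in neither. For this step the coarser estimate is -21.9 kcal/mol, the computed value -23.4 kcal/mol: 1.5 kcal/mol away, outside the coarser rule's margin of 1.1 kcal/mol. By the class's rule the estimate is -26.4 kcal/mol plus 2.6 kcal/mol, or -23.8 kcal/mol: a gap of 0.4 kcal/mol to the computed -23.4 kcal/mol, outside that rule's margin of 0.3 kcal/mol; here the class's rule comes nearer.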